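The forecaster could see the drawn structures, the bonds that change, the level of theory and the medium; it could see no energy, no length and no bond order from the calculation. The reactant is `[H]/N=C(\C)N=C(C)C`, and with the reacting atoms labelled the step reads `[H]/N=[C:3](/[N:7]=[C:4](C)[CH3:2])[CH3:1]>>[CH4:1].C[C:4]([N:7]=[C:3]=N)=[CH2:2]`. C3 carries the methyl carbon C1 and is joined through N7 to C4, which in turn carries the methyl carbon C2 with its hydrogen H2. In the products C1 and H2 leave as methane, `[CH4:1]`, and the remaining atoms make up `[CH2:2]=[C:4](C)[N:7]=[C:3]=N`. As drawn, C1-H2 forms, C2-H2 breaks, and C1-C3 breaks. C2-C4 rises to a double bond, C4-N7 drops to a single bond, and C3-N7 rises to a double bond. The reacting atoms C1, C3, N7, C4, C2 and H2 form a ring of six atoms at the transition state.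

The forecaster reasoned that expelling an alkane in this way would be demanding, since a carbon-carbon sigma bond would have to break with no heteroatom assisting. It reasoned further that a hydrogen passing from carbon to carbon would lack the stabilisation of a transfer to oxygen or nitrogen. Some help was expected from the lone pair on N7, which the forecaster pictured pushing toward C3 as the methyl group departs. From these considerations the forecaster inferred its value for the barrier. The forecaster assumed that a strong carbon-carbon bond would be traded for a cumulated system and an alkene, so it expected the step to cost energy overall. The forecaster concluded that the transition state should therefore be late. The bond from C1 to C3 was expected to be stretched beyond a normal single bond. The migrating hydrogen was expected to sit near the midpoint of its journey, and the forecaster thought it would lie somewhat toward C1.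

The geometry comes first. At the start, the optimised structures have C1-C3 at 1.51 Å at the reactant end of the path and C2-H2 at 1.10 Å. At the saddle point the departing methyl carbon stands away from its former partner, with C1-C3 at 2.24 Å at the transition state. On this separation, the forecast of 2.15 Å for C1-C3 was 0.09 Å too short, which counts as a hit. The hydrogen in flight is found with C1-H2 at 1.48 Å and C2-H2 at 1.34 Å. The forecast of 1.40 Å for C1-H2 was 0.08 Å too short, which counts as a hit. The guess that the hydrogen would lie somewhat toward C1 does not hold, however: it sits nearer C2.

How far each bond has come is a question for the bond orders, and the charges are IAO charges and the bond orders are of Wiberg's kind, in the IAO basis, at B3LYP-D3(BJ)/def2-SVP. For the bonds that form or break as drawn, C1-C3 stands at 65% of its change in bond order at the transition state, C2-H2 stands at 47% of its change in bond order, and C1-H2 stands at 40% of its change in bond order. The skeleton between them shows a bond order of 1.52 for C3-N7, a bond order of 1.41 for C4-N7 and a bond order of 1.31 for C2-C4. On average the three forming and breaking bonds stand at 51% of their change in bond order, and the ring as a whole has a synchronicity of 0.86 at the transition state. As to where the saddle point lies along the path, the blind forecast that the transition state would be late does not hold: the saddle point is central.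

The charge on the leaving carbon can be followed as well: the calculation assigns a charge of -0.42 e on C1 at the reactant end of the path and a charge of -0.57 e on C1 at the transition state.

The energies remain, and here energies are given in electronic energy at ωB97M-V/def2-TZVP//B3LYP-D3(BJ)/def2-SVP in the gas phase, unless something else is named, and a barrier is counted from the minimum at the reactant end of the path. Between its end points the step has a 21.0 kcal/mol reaction energy in electronic energy between the minima at the two ends of the path at ωB97M-V/def2-TZVP//B3LYP-D3(BJ)/def2-SVP in the gas phase. The climb to the six-atom ring comes out as an 80.0 kcal/mol barrier in electronic energy above the minimum at the reactant end of the path at ωB97M-V/def2-TZVP//B3LYP-D3(BJ)/def2-SVP in the gas phase. Regarding that height, the blind forecast of 52.0 kcal/mol for the barrier in electronic energy above the minimum at the reactant end of the path at ωB97M-V/def2-TZVP//B3LYP-D3(BJ)/def2-SVP in the gas phase was 28.0 kcal/mol too low.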